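Two molecules meet in `c12c(ccc(Nc3c4c(ccn4ncn3)C[N:1]3CCNCCC3)c2)n(nc1)Cc1cc(ccc1)F.O=C(NC)[CH2:4][Cl:3]>>CNC(=O)[CH2:4][N@+:1]1(Cc2ccn3ncnc(Nc4ccc5c(cnn5Cc5cccc(F)c5)c4)c23)CCCNCC1.[Cl-:3]`. In the substrate, N1 carries three carbon substituents and no hydrogen: two methylene groups of its ring and a methylene group that links it to a fused bicyclic ring system. That saturated ring has seven members and holds a second nitrogen, which bears a hydrogen. The fused system carries, through a secondary amine nitrogen, an indazole with a fluorobenzyl group on one ring nitrogen. In the chloroacetamide, C4 is a methylene carbon bonded to Cl3 and to the carbonyl carbon of a methylamide group. What happens here is a displacement of halide from an alkyl halide by a tertiary amine. One bond forms, N1-C4, and one breaks, C4-Cl3. In the product, N1 is bonded to four carbons and bears a positive formal charge, and a chloride ion stands beside it.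

This reading of the drawn structures leaves several questions open. What are the two bond lengths at the transition state? What arrangement do the three reacting atoms take there? How far has each bond changed, and which partner gives electrons? How large is the barrier?

The optimised structures on the two sides of the step have C4-Cl3 at 1.78 Å at the reactant end of the path and N1-C4 at 1.51 Å at the path's end. The geometry between them has 2.05 Å for N1-C4 and 2.31 Å for C4-Cl3 at the saddle. For the three reacting atoms, the calculation finds an angle N1-C4-Cl3 of 168° at the saddle.

The extent of bond change comes next, and here Wiberg bond orders and charges are those of GFN2-xTB. The computed structure has N1-C4 with a bond order of 0.36 at the saddle and C4-Cl3 with a bond order of 0.50. On the question of electrons, the substrate has given up charge at the transition state, and the chloroacetamide has taken up charge at the transition state.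

The height of the step remains. The energies and structures stem from a neural network potential named OrbMol v2. For the energy, energies are gas-phase free energy (low modes after Grimme, at 298 K and 1 atm), counted from the separate molecules, save where noted. For the step as drawn, the calculation yields a barrier of 29.5 kcal/mol. The barrier is that of a single initial conformer. The potential imitates ωB97M-V with def2-TZVPD.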